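How high is the barrier for this rhodium step? Start with the drawing: `[Rh+2:1]<-1<-2<-3<-4(<-[n:3]5c(-c6sccc6C)cc(-c6ccco6)cc5-c5csc[cH:6]5)([O:5]C(=[O:4])C(C)(C)C)<-[c]5(C)[c]1(C)[c]2([c-]3([c]54C)C)C>>[Rh+2:1]<-1<-2<-3<-4<-5(<-[c]6(C)[c]2([c]5(C)[c]3(C)[c-]46C)C)([c:6]2cscc2-c2cc(-c3occc3)cc(-c3sccc3C)[n:3]21)<-[O:5]=C(C(C)(C)C)[OH:4]`

What happens here is a metalation of an aromatic carbon by rhodium, with the proton passed to a bound carboxylate. Arrows mark ligand atoms that lend electrons to the metal, and neighbouring carbons with arrows are held side-on as one unit. OrbMol v2 (a neural network potential) produced energies and structures. The ligands of Rh1 at the start include pentamethylcyclopentadienyl and pivalate. Rh1 also carries N3 of a pyridine ring, and that ring has a furyl group, a methylthienyl group and the thienyl group whose ring holds C6. At the start, O5 ties the pivalate to Rh1, and O4 stays off the metal. By the drawing, Rh1-C6 and H6-O4 form, and C6-H6 breaks. At the finish, a new ring runs through Rh1, C6, the neighbouring thiophene carbon, the pyridine carbon and N3, and pivalic acid stays on Rh1 through O5, with the former H6 now on O4. The complex holds a single positive charge, with no counterion.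

The forecaster worked from the structures, the kind of step and a remark on the starting form, with no number in hand, and took the metal for a cationic rhodium centre under an electron-rich ring, with N3 as the directing donor. It pictured a well-settled start in which the pivalate held Rh1 through O5 and perhaps leaned on it through O4, and it charged an energy cost for swinging O4 away from the metal toward H6 before any bond changed. It judged the hydrogen on this thiophene beta position only mildly acidic, and it counted on the cationic metal pulling electron density from the ring carbon and on the pivalate being a fairly strong base. That led it to a concerted saddle point in a ring through the metal, C6, H6, O4, the carboxylate carbon and O5, with the metal already well attached to C6 and H6 about midway between C6 and O4. It also weighed the methylthienyl group pressing against the methylated ring on the metal, and it supposed this strain grew as the new metallacycle forced the rings into one plane, pushing the barrier up somewhat. For the product, it set a strong metal-aryl bond against the lost metal-carboxylate bond, with neutral pivalic acid weakly held through its carbonyl oxygen. It judged that a gas-phase cation gave up a localised carboxylate at a price not fully repaid, and with chelate strain on top it called the step mildly uphill.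

Now the calculation, geometry first. C6-H6 is 1.08 Å at the outset and 1.29 Å at the top. Rh1-C6 is 2.67 Å at the outset, 2.22 Å at the top and 2.03 Å at the finish. H6-O4 passes from 1.34 Å at the top to 0.98 Å at the finish. Rh1-O5 is 2.04 Å at the outset, 2.10 Å at the top and 2.18 Å at the finish. At the top Rh1-N3 stands at 2.18 Å; it is 2.16 Å at the outset and 2.18 Å at the finish. At the top the angle C6-H6-O4 comes to 169°. At the top the angle O5-Rh1-C6 comes to 97°. The angle N3-Rh1-C6 moves from 78° at the top to 79° at the finish. Two verdicts on the saddle point follow. The guess for Rh1-C6 at the transition state, 2.21 Å, turned out 0.01 Å too short. On C6-H6 at the transition state the forecaster named 1.39 Å, which is 0.10 Å too long.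

Then the energies. OrbMol v2 approximates ωB97M-V/def2-TZVPD; a small network taught at this level on like steps corrected its electronic energies. The electronic energies contain no zero-point energy, and a hydrogen moves in this step. Energies are gas-phase electronic energy, counted from the first minimum. The computation finds a 6.8 kcal/mol barrier. The barrier rests on a single starting conformer. The barrier starts from the form with a free carboxylate arm, not from the chelate. On the barrier the forecaster said 21.0 kcal/mol, which is 14.2 kcal/mol too high. The profile also holds 16.1 kcal/mol for the reverse step. The end lies 9.3 kcal/mol below the start. The forecast of 3.0 kcal/mol for the end minus the start lay 12.3 kcal/mol too high.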